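Could you walk me through what happens when this aryl azide meets this alkene, bond by bond?

Gladly. Let us begin with what sits on the reacting atoms, reading it straight from the drawing: `Clc1cccc([N:5]=[N+:9]=[N-:3])c1.C[Se][CH:1]=[CH2:7]>>C[Se][C@H:1]1[N:3]=[N:9][N:5](c2cccc(Cl)c2)[CH2:7]1`. In the azide, the chain of three nitrogens runs N5, N9, N3. N5 carries the aromatic ring, and on that ring a chlorine stands meta to the azide group. N9, in the middle of the chain, bears a formal positive charge. N3, at the far end, bears a formal negative charge and carries no substituent. In the alkene, C1 carries one hydrogen and a selenium atom, and that selenium carries a methyl group. C7, at the other end of the double bond, is a methylene end with no group on it.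

The step drawn here, read from left to right, is a 1,3-dipolar cycloaddition of an azide to an alkene.

Now compare the two sides of the drawing. On the right, N5 is joined to C7 and N3 is joined to C1, so N5-C7 and N3-C1 form. Each new bond joins an end of the azide chain to an end of the alkene, and N9 takes no new partner. The product holds a ring of five atoms: C1, N3, N9, N5 and C7. C7-C1 drops to a single bond, and N5-N9 drops to a single bond. The aromatic ring stays on N5, the selenium group stays on C1, and C1 is now a stereocentre.

Let us follow the path from the reactant end. For the numbers that are coming, here the level is B3LYP-D3(BJ)/def2-SVP in the gas phase, energies are told in electronic energy and a barrier is measured from the complex of the two partners, save where something else is named. Throughout, the charges are IAO charges and the bond orders are of Wiberg's kind, in the IAO basis. Keep your eye on two pairs of atoms, N5 with C7 and N3 with C1. 4% of the way along the stretch of the path in which the bonds change, the electronic energy at B3LYP-D3(BJ)/def2-SVP in the gas phase lies 12.4 kcal/mol above the complex of the two partners; N5-C7 measures 2.48 Å (bond order 0.07), N3-C1 measures 2.65 Å (0.05).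

Where does the transition state lie? In the calculation, the transition state comes at 45% of the stretch of the path in which the bonds change. Return to the same pairs, N5 with C7 and N3 with C1. 45% of the way along the stretch of the path in which the bonds change, the electronic energy at B3LYP-D3(BJ)/def2-SVP in the gas phase lies 21.6 kcal/mol above the complex of the two partners; N5-C7 measures 2.12 Å (bond order 0.35), N3-C1 measures 2.16 Å (0.35).

How far have the two forming bonds come at that point, on average? Early or late is judged here by the bond orders: on average the two forming bonds have come 35% of their way at the transition state (early under 40%, late over 60%), which makes it early; the place on the way, in per cent of the stretch, is a second measure.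

The calculation puts the climb to the transition state at a barrier of 21.6 kcal/mol at B3LYP-D3(BJ)/def2-SVP in the gas phase, in electronic energy, above the complex of the two partners. Beside it stands a barrier of 25.4 kcal/mol at ωB97M-V/def2-TZVP//B3LYP-D3(BJ)/def2-SVP in the gas phase, in electronic energy, above the complex of the two partners.

Do N3-C1 and N5-C7 change together, or one after the other? Along the path N3-C1 and N5-C7 change together. Which of the two new bonds has come further at the transition state? N5-C7 and N3-C1 are about equally far along at the transition state.

Finally, the point at 45% of the stretch of the path in which the bonds change is not the path's end: its energy stands 42.8 kcal/mol above the minimum at the product end of the path. The calculation gives a reaction energy of -21.2 kcal/mol at B3LYP-D3(BJ)/def2-SVP in the gas phase, in electronic energy, between the minima at the two ends of the path.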